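In the cycloaddition `O=[N+]([O-])/[CH:5]=[CH:9]/[CH:8]=[CH2:2].CN1C(=O)[CH:7]=[CH:3]C1=O>>CN1C(=O)[C@@H:7]2[CH2:2][CH:8]=[CH:9][C@@H:5]([N+](=O)[O-])[C@@H:3]2C1=O`, what barrier does each of the exo and endo paths have, and what sets their two transition states apart?

Begin with the groups on the reacting atoms. In the diene `O=[N+]([O-])/[CH:5]=[CH:9]/[CH:8]=[CH2:2]` the chain runs C5, C9, C8, C2. C5 carries the nitro group and one hydrogen, and C2 is a bare methylene end. The inner carbons C9 and C8 carry hydrogen alone. In the dienophile `CN1C(=O)[CH:7]=[CH:3]C1=O` the reacting carbons are C3 and C7, the two alkene carbons of an imide ring. Each of them stands next to a carbonyl group, and the ring nitrogen between those carbonyl groups carries a methyl group.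

Two bonds form, C2-C7 and C5-C3, and a new ring of six carbons closes onto the imide ring. C8-C9 rises to a double bond, while C2-C8, C9-C5 and C7-C3 each drop to a single bond. Both paths change exactly these bonds, and they differ by name, exo or endo. The exo path leads to `CN1C(=O)[C@H:3]2[C@H:5]([N+](=O)[O-])[CH:9]=[CH:8][CH2:2][C@H:7]2C1=O` and the endo path to `CN1C(=O)[C@@H:3]2[C@@H:7]([CH2:2][CH:8]=[CH:9][C@@H:5]2[N+](=O)[O-])C1=O`, two products drawn with opposite configuration at C5.

The forecaster reasoned that the nitro group on C5 would give no strong veto to the endo arrangement. It expected an attraction between the imide carbonyl groups and the developing diene system to decide the matter. A dipolar contact between the carbonyl oxygen near C3 and the nitro-bearing carbon C5 should reinforce that attraction in the gas phase. Repulsion between the nitro oxygens and the nearby carbonyl oxygen should work against it. The forecaster thought that a diene bearing a nitro group would also weaken the attraction. The forecaster expected that the endo path would have the lower barrier, with these two opposing effects trimming the margin.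

Unless something else is named, an energy here is an electronic energy at ωB97M-V/def2-TZVP on geometries from B3LYP-D3(BJ)/def2-SVP in the gas phase, and a barrier is counted from the separated molecules. The blind forecast that the endo path would have the lower barrier holds: the barrier in electronic energy above the separated molecules at ωB97M-V/def2-TZVP//B3LYP-D3(BJ)/def2-SVP in the gas phase on the exo path, 17.3 kcal/mol, is higher than that on the endo path, 13.7 kcal/mol. As for the size of the separation, the blind forecast of 1.5 kcal/mol for the gap by which the endo path would lie below the other, both barriers taken in electronic energy above the separated molecules at ωB97M-V/def2-TZVP//B3LYP-D3(BJ)/def2-SVP in the gas phase, came out 2.1 kcal/mol too small.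

Next come the two transition states, where C2-C7 and C5-C3 are the distances to read. The bond orders are of Wiberg's kind, in the IAO basis, at B3LYP-D3(BJ)/def2-SVP. On the exo path, the optimised structure has 2.26 Å for C2-C7 and 2.31 Å for C5-C3 at the exo transition state. At the exo transition state, C2-C7 and C5-C3 are about equally far along. The endo path, for its part, shows 2.22 Å for C2-C7 and 2.32 Å for C5-C3 at the endo transition state. In each case the reacting atoms form a ring of six atoms. For the position of these saddle points along their paths, the calculation finds that the transition state is early in both paths.

With both structures described, the verdict on the two paths can be stated: the endo path is favoured over the exo path, of the paths computed. In numbers, the barrier in electronic energy above the separated molecules at ωB97M-V/def2-TZVP//B3LYP-D3(BJ)/def2-SVP in the gas phase of the endo path lies 3.6 kcal/mol below that of the exo path.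

What separates the two saddle points comes next, one question at a time. Setting the forming bond at the methylene end side by side, C2-C7 at the exo transition state, 2.26 Å, is longer than that bond at the endo transition state, 2.22 Å. For the remaining measures of geometry and progress, the two paths are about the same in the C5-C3 distance, the share of its change in bond order that C2-C7 has made and the share of its change in bond order that C5-C3 has made, all at the transition state.

Two further comparisons complete the answer. On the side of the products, the reaction energy in electronic energy between the separate, relaxed molecules of the two sides at ωB97M-V/def2-TZVP//B3LYP-D3(BJ)/def2-SVP in the gas phase on the exo path, -51.4 kcal/mol, is lower than that on the endo path, -49.9 kcal/mol. For a second view of the barriers, the barrier in electronic energy above the separated molecules at B3LYP-D3(BJ)/def2-SVP in the gas phase on the exo path, 10.3 kcal/mol, is higher than that on the endo path, 6.6 kcal/mol.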